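How far along its path does the saddle point lie in `CC(=O)OC[C@:1]1([N:7](C)C)[N:5]=[N:8]1>>CC(=O)OC[C:1][N:7](C)C.[N:5]#[N:8]`, and where does that stand among steps of its kind?

Two bonds have to be broken, C1-N5 and C1-N8, and N5-N8 rises from a double bond to a triple bond. As drawn, from left to right, this step is a loss of dinitrogen from a diazirine to a carbene.

Let us read the structures slowly, starting from the reactant, `CC(=O)OC[C:1]1([N:7](C)C)[N:5]=[N:8]1`. At its centre is a three-membered ring made of one carbon and two nitrogens. The ring carbon is C1, and the ring nitrogens are N5 and N8, joined to each other by the double bond. Neither nitrogen bears a substituent: each has its bond to C1 and its bond to its ring partner, and that is all. C1 has four bonds: to N5, to N8, and to two groups outside the ring. One of these is a dimethylamino group, attached through its nitrogen N7, which carries two methyl groups. The other is a methylene group, and that methylene carries the oxygen of an acetate ester, so the ester stands one carbon away from C1. No atom carries a formal charge as drawn.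

Now the products. Breaking C1-N5 and C1-N8 takes the ring apart. N5 and N8 leave as one molecule, dinitrogen, `[N:5]#[N:8]`, held by their triple bond. What stays behind is `CC(=O)OC[C:1][N:7](C)C`. In it C1 is drawn with two bonds, one to N7 and one to the methylene carbon, and this C1 is the carbene centre. As drawn, C1-N7 is a single bond on both sides of the arrow, and the methyl groups, the methylene group and the ester stand in the products as they stood in the reactant. Nothing forms between atoms that were apart: N5 and N8 are already joined in the reactant. One molecule goes in and two come out, and the drawn changes all lie among the three ring atoms. Now to the path that runs from the reactant over the saddle point to these two products.

Energies are electronic, at B3LYP-D3(BJ)/def2-SVP in the gas phase, counted from the minimum at the reactant end of the path; how far a bond has come means the share made of its change in Wiberg bond order between the path's two ends. 13.3 kcal/mol is the barrier, -20.8 kcal/mol the reaction energy. The saddle point in numbers: C1-N5 1.94 Å (bond order 0.52) and C1-N8 1.67 Å (bond order 0.72). On the mean the two breaking bonds have come 32% of their way at the saddle point; the 54 steps of its class computed alike show a median of 37%, eight of ten between 31% and 42%: this step lies at the lower edge of that span, within a point of its end. Of these steps the half with a reaction energy of +2.2 kcal/mol or under has its saddle points at a median of 35%, the other half at 41%: in this class the bonds have come less far at the saddle points of the steps with the lower reaction energies; this step is of the half with the lower reaction energies. Three classes, computed alike and ordered by their median reaction energies, each with that median and, behind it, the median of how far the bonds have come at its saddle points: 39 steps of the kind a 1,3-dipolar cycloaddition of a nitrile imine to an imine: -52.4 kcal/mol, 21%; 617 steps of the kind a hetero-Diels-Alder reaction of a diene with a heterodienophile: -15.4 kcal/mol, 43%; this step's own class, 54 steps: +2.2 kcal/mol, 37%. In this step's class the bonds have come within 6 points of the class's median in eight of ten or more of the steps: so much to allow for on a next step of the class; less far the lower that next step's reaction energy. At the more reliable ωB97M-V/def2-TZVP the median reaction energy for this step's class would be about -3 kcal/mol in place of +2.2 kcal/mol, so over half of the steps counted for it are downhill, not uphill.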